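`C[C:2]1=[CH:10][C@@H:7]2[O:1][C:3](=O)[C@H:8]1[C:5](C)=[C:4]2C`

What stays the same in both reactions is the skeleton: methyl groups on C4 and C5, a ring of the carbons C2, C10, C7, C4, C5 and C8, and a bridge from C7 through O1 and C3 to C8, with a carbonyl oxygen on C3. The methyl member runs `C[C:2]1=[CH:10][C@@H:7]2[O:1][C:3](=O)[C@H:8]1[C:5](C)=[C:4]2C>>C[c:2]1[cH:10][cH:7][c:4](C)[c:5](C)[cH:8]1.O=[C:3]=[O:1]` and the trifluoromethyl member runs `C[C:5]1=[C:4](C)[C@@H:7]2[CH:10]=[C:2](C(F)(F)F)[C@H:8]1[C:3](=O)[O:1]2>>O=[C:3]=[O:1].C[c:5]1[cH:8][c:2](C(F)(F)F)[cH:10][cH:7][c:4]1C`, with the same labels on the same atoms.

Two bonds break in each, C8-C3 and C7-O1. The bridge leaves as carbon dioxide, O1-C3 rises to a double bond, and the ring that stays behind is a benzene ring.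

The one change is the group on C2: methyl in one member, trifluoromethyl in the other. Neither breaking bond touches C2. It stands next to C8, which loses C8-C3, and C10 lies between it and C7, which loses C7-O1. What does this change do to the barrier? Does it reach the two breaking bonds at the transition state? Does it move the saddle point along the path, and does it alter where the step ends?

The barrier comes first. The level is ωB97M-V/def2-TZVP//B3LYP-D3(BJ)/def2-SVP in the gas phase and the energies are given in electronic energy, unless something else is named; a barrier is counted from the reactant at its lowest located minimum. With the group on C2 as the one difference, from the trifluoromethyl member to the methyl member the barrier in electronic energy above the reactant at its lowest located minimum at ωB97M-V/def2-TZVP//B3LYP-D3(BJ)/def2-SVP in the gas phase goes down by 2.1 kcal/mol, from 21.3 kcal/mol to 19.2 kcal/mol.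

Now the transition states. The bond orders are of Wiberg's kind, in the IAO basis and the charges are IAO charges, at B3LYP-D3(BJ)/def2-SVP. C8 is the neighbour of C2. The bond to ask about is C8-C3, then C7-O1 at the other end of the bridge. How long is each at the saddle point, and what charge sits on the four atoms they join? The two members are about the same in the C8-C3 distance, the C7-O1 distance, the charge on C8, the charge on C7, the charge on O1 and the charge on C3, all at the transition state.

Next comes the balance between the two bonds inside each member. Which has come further in the methyl member, and which in the trifluoromethyl member? At the transition state of the methyl member, C7-O1 is further along than C8-C3, and at the transition state of the trifluoromethyl member, C7-O1 is further along than C8-C3.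

How far along the path does each saddle point stand? The transition state of the methyl member is early, and the transition state of the trifluoromethyl member is central.

Past the saddle point each member comes apart into carbon dioxide and a benzene ring that carries three groups: three methyl groups in one case, two methyl groups and the trifluoromethyl group in the other. Where does the step end? The reaction energy in electronic energy between the separate, relaxed molecules of the two sides at ωB97M-V/def2-TZVP//B3LYP-D3(BJ)/def2-SVP in the gas phase for the methyl member, -39.2 kcal/mol, is higher than that for the trifluoromethyl member, -42.1 kcal/mol.

In the calculation, a second pair of barriers stands beside the first, and the barrier in electronic energy above the reactant at its lowest located minimum at B3LYP-D3(BJ)/def2-SVP in the gas phase for the methyl member, 14.6 kcal/mol, is lower than that for the trifluoromethyl member, 16.3 kcal/mol.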